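`C/[CH:4]=[CH:3]/[CH:7]=[CH2:8].C[C:1]#[C:5]C#N>>C[C@@H:4]1[CH:3]=[CH:7][CH2:8][C:1](C)=[C:5]1C#N`

`CS(=O)(=O)/[CH:4]=[CH:3]/[CH:7]=[CH2:8].C[C:1]#[C:5]C#N>>CS(=O)(=O)[C@@H:4]1[CH:3]=[CH:7][CH2:8][C:1](C)=[C:5]1C#N`

As drawn, from left to right, either reaction is a Diels-Alder reaction with an alkyne as the dienophile.

A single group separates the two structures: the methyl member carries a methyl group on C4 of its diene, and the methylsulfonyl member carries a methylsulfonyl group on that atom, attached through sulfur. Each diene is an open chain of four carbons, with C8-C7 and C3-C4 drawn as double bonds and C7-C3 as the single bond between them. C8 is an unsubstituted methylene end. The partner is the same molecule in both reactions: an alkyne whose C1 bears a methyl group and whose C5 bears a cyano group. Two bonds form, C8-C1 and C4-C5, and no bond breaks outright. The changed group therefore stands directly on a reacting atom, C4, which gains a bond to C5. C7-C3 rises to a double bond, while C8-C7 and C3-C4 each drop to a single bond. C1-C5, drawn as a triple bond in the alkyne, is a double bond in the product. Each product is a cyclohexadiene with a six-membered ring. In it, C8 is a ring methylene, C1 and C5 keep their methyl and cyano groups, and C4 is a stereocentre that bears the changed group and one hydrogen.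

The zero of both barriers is the separated molecules; each structure is the one optimised in the gas phase, with the solvent model added by a single-point calculation; the kind of energy and the level stay the same throughout: electronic energy, at B3LYP-D3(BJ)/def2-SVP; no lower barrier is named where the two lie within 1.0 kcal/mol.

The barriers in the gas phase are 14.8 kcal/mol for the methyl member and 19.0 kcal/mol for the methylsulfonyl member: the two lie 4.2 kcal/mol apart, and the methyl member has the lower barrier.

In a conductor-like polarizable continuum model of acetonitrile the barrier is 15.0 kcal/mol for the methyl member and 19.8 kcal/mol for the methylsulfonyl member: the methyl member has the lower barrier, by 4.8 kcal/mol.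

Between the gas phase and the conductor-like model of acetonitrile the two barriers move by +0.2 kcal/mol (the methyl member) and +0.8 kcal/mol (the methylsulfonyl member): the gap (the methylsulfonyl member's barrier less the methyl member's) goes from +4.2 kcal/mol to +4.8 kcal/mol and so moves by 0.6 kcal/mol.

Taking the counted pairs of the class together, 195 pairs of 214 reactions, by size, the median move is 0.7 kcal/mol for a barrier and 0.5 kcal/mol for a gap, and eight gaps of ten move by 0.9 kcal/mol or less; where the gap is called in the gas phase, in 122 pairs, the order holds in the conductor-like model of acetonitrile in 108, turns in none and is too close to call in 14; the class's count takes in this pair too.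

Where a further pair of the class comes in, the gap in the conductor-like model of acetonitrile is usually found within 0.9 kcal/mol of the gap in the gas phase; a single barrier moves further, though by less than twice as much: 0.7 kcal/mol in the median against 0.5 kcal/mol; how true the continuum model is lies outside these numbers.

The gap of this pair moves by 0.6 kcal/mol, which lies within the 0.9 kcal/mol that covers eight cases of ten; and the order stands: the lower barrier is the methyl member's in the gas phase and in the conductor-like model of acetonitrile.

How often such an estimate holds was counted on some computed cases of the class; for further cases it may hold less often.

Outside that comparison, on the same geometries, the more reliable ωB97M-V/def2-TZVP gives gas-phase barriers of 22.1 kcal/mol for the methyl member and 27.0 kcal/mol for the methylsulfonyl member.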